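`[CH2:3]=[N+:7]=[N-:5].O=S(=O)(c1ccc(Cl)cc1)[C:1]#[N:4]>>O=S(=O)(c1ccc(Cl)cc1)[C:1]1=[N:4][N:5]=[N:7][CH2:3]1`

`[CH2:3]=[N+:7]=[N-:5].CS(=O)(=O)[C:1]#[N:4]>>CS(=O)(=O)[C:1]1=[N:4][N:5]=[N:7][CH2:3]1`

The two reactions shown share their class: either one, taken from left to right as drawn, is a 1,3-dipolar cycloaddition of a diazo compound to a cyano group.

The 4-chlorophenyl member and the methyl member share their diazo compound on the left-hand side, a chain of three atoms in which the methylene carbon C3 is double-bonded to N7, and N7, with a formal positive charge, to N5, with a formal negative charge. Each member's other left-hand molecule holds a cyano group, C1 triple-bonded to N4, with C1 attached to the sulfur of a sulfonyl group. On the right-hand side of each member stands one molecule, built on a ring of five atoms: C1, N4, N5, N7 and C3. Two bonds form, C3-C1 and N5-N4, and neither has a counterpart on the left-hand side. C3-N7 drops to a single bond, and C1-N4, a triple bond on the left-hand side, is drawn as a double bond on the right-hand side. No bond is drawn as broken, and the formal charges on N7 and N5 are gone. The one group that is changed stands on the sulfur: a 4-chlorophenyl group in the 4-chlorophenyl member, with its chlorine on the ring carbon opposite the one bound to sulfur, and a methyl group in the methyl member. On both sides of each reaction the sulfur is next to C1, an atom whose bonds change, and the group stands beyond it, with the sulfur between the group and C1.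

One definition serves both members: right-hand side less left-hand side, taken between the separate, relaxed molecules of the two sides; only the level changes; the reaction energies stay electronic and in the gas phase; structures are not part of the comparison: reactants and products are those optimised at B3LYP-D3(BJ)/def2-SVP for both levels; reaction energies are ranked with their signs, the more negative being the lower, and not ranked at 1.0 kcal/mol or less apart. Taken at B3LYP-D3(BJ)/def2-SVP, the reaction energy is -22.1 kcal/mol in the 4-chlorophenyl member's case and -23.2 kcal/mol in the methyl member's; the difference comes to 1.1 kcal/mol, and the lower value belongs to the methyl member. At B3LYP-D3(BJ)/def2-TZVP the reaction energy of the 4-chlorophenyl member is -18.2 kcal/mol and that of the methyl member -19.3 kcal/mol; the difference comes to 1.1 kcal/mol, and the lower value belongs to the methyl member. The methyl member's reaction energy less the 4-chlorophenyl member's equals the energy of an exchange on paper, in which the methyl member's reaction runs forwards and the 4-chlorophenyl member's backwards. As the level changes, the 4-chlorophenyl member's reaction energy shifts by +3.9 kcal/mol, the methyl member's by +3.9 kcal/mol; the difference is -1.1 kcal/mol both times: unchanged to the tenth. From 39 reactions of this class 47 pairs were formed and counted: the median shift of a reaction energy is 4.5 kcal/mol in size, the median change of a difference 0.4 kcal/mol; eight in ten differences change by 1.8 kcal/mol or less; of 38 pairs with a lower member at B3LYP-D3(BJ)/def2-SVP, that member is still the lower at B3LYP-D3(BJ)/def2-TZVP in 35, the other one in none, and the call is too close in 3; this pair is part of that count. If a further pair from the class is to be judged, take the difference at B3LYP-D3(BJ)/def2-TZVP to be its value at B3LYP-D3(BJ)/def2-SVP: within 1.8 kcal/mol of that value eight times out of ten; the ranking is kept in 35 of 38 ranked pairs; the 0.4 kcal/mol of a difference compares with 4.5 kcal/mol for a reaction energy on its own: at least double; agreement between the two settings is counted; the accuracy of either level is a separate matter. The rule holds exactly here: the difference is the same to the tenth at both settings; the methyl member stays the lower member, at B3LYP-D3(BJ)/def2-SVP and at B3LYP-D3(BJ)/def2-TZVP.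

How often such an estimate holds was counted on some computed cases of the class; for further cases it may hold less often.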